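`O=C1CC[N+:5](=[CH2:9])[N-:8]1.C1CC1[CH:2]=[CH2:7]>>O=C1CC[N:5]2[CH2:9][C@H:2](C3CC3)[CH2:7][N:8]12`

`O=C1CC[N+:5](=[CH2:9])[N-:8]1.COC(=O)O[CH:2]=[CH2:7]>>COC(=O)O[C@H:2]1[CH2:9][N:5]2CCC(=O)[N:8]2[CH2:7]1`

As drawn, from left to right, either reaction is a 1,3-dipolar cycloaddition of an azomethine imine to an alkene.

Both the cyclopropyl member and the methoxycarbonyloxy member use the same azomethine imine, a five-membered ring of two adjacent nitrogens, a carbonyl carbon and two methylene carbons. Its N5 carries the formal positive charge and a double bond to the exocyclic methylene carbon C9; its N8 carries the formal negative charge and is bonded to the carbonyl carbon. The partner in each member is a monosubstituted alkene, with C2 as the substituted carbon and C7 as the terminal methylene carbon. Two bonds form in both reactions: C9-C2 and N8-C7. C9-N5 drops to a single bond, and C2-C7 drops to a single bond. The group that changes stands on C2, an atom that takes one of the new bonds. In the cyclopropyl member it is a three-membered carbon ring attached through one of its carbons. In the methoxycarbonyloxy member an oxygen is attached to C2, and that oxygen carries a carbonyl carbon with a methoxy group. Each product is a neutral bicycle of two five-membered rings sharing the bond between the two nitrogens, with the group on the new ring.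

All barriers here come from one level, B3LYP-D3(BJ)/def2-SVP, in the gas phase; both kinds of energy rest on the geometries computed at B3LYP-D3(BJ)/def2-SVP, and the harmonic frequencies are computed there too; at 1.0 kcal/mol or less a gap counts as too close to call; both members' barriers are counted from the separated molecules; the free energies are for 298.15 K, each molecule taken as an ideal gas at 1 atm; from two separated molecules a barrier in free energy also counts the free motion that is lost when the two move as one at the saddle point, which the electronic energy leaves out.

The barriers in electronic energy are 7.7 kcal/mol for the cyclopropyl member and 5.2 kcal/mol for the methoxycarbonyloxy member; the gap is 2.5 kcal/mol, and the lower barrier is the methoxycarbonyloxy member's.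

In free energy, the cyclopropyl member has a barrier of 22.8 kcal/mol and the methoxycarbonyloxy member one of 20.5 kcal/mol; the methoxycarbonyloxy member's is the lower by 2.3 kcal/mol.

Going from electronic energy to free energy, the barrier of the cyclopropyl member moves by +15.1 kcal/mol, that of the methoxycarbonyloxy member by +15.3 kcal/mol; taken as the methoxycarbonyloxy member's barrier less the cyclopropyl member's, the gap is -2.5 kcal/mol in electronic energy and -2.3 kcal/mol in free energy, a move of 0.2 kcal/mol.

Among 66 counted pairs that 96 reactions of the class form, barriers move by 15.1 kcal/mol in the median, gaps by 0.5 kcal/mol, each taken without its sign; in eight of ten pairs the gap moves by 1.0 kcal/mol at most; of the 42 pairs whose gap is called in electronic energy, the order in free energy is the same in 38, the reverse in none and too close to call in 4; this pair is among those counted.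

As for a further pair of this class, the gap in electronic energy stands for the gap in free energy, give or take 1.0 kcal/mol in eight cases of ten; against a gap's 0.5 kcal/mol, a barrier's own median move is 15.1 kcal/mol: twice as much or more; these numbers are on the change of the kind of energy alone, not on how true the harmonic treatment is.

The gap of this pair moves by 0.2 kcal/mol, which lies within the 1.0 kcal/mol that covers eight cases of ten; and the order stands: the lower barrier is the methoxycarbonyloxy member's in electronic energy and in free energy.

How often such an estimate holds was counted on some computed cases of the class; for further cases it may hold less often.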